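In `CCc1cccc[c:3]1[O:1]/[C:6](C)=[N:9]/C>>CCc1cccc[c:3]1[N:9](C)[C:6](C)=[O:1]`, C3-N9 has to form and C3-O1 has to break. The step drawn here, read from left to right, is a Chapman rearrangement. The reactant is an aryl imidate, and the product is a tertiary amide of the same molecular formula. The reactant holds a benzene ring of six carbon atoms. One ring carbon, C3, bears O1, and the ring carbon next to it bears an ethyl group; the remaining four ring carbons each bear a hydrogen atom. O1 is bonded to two atoms, C3 and C6. C6 bears a methyl group, a single bond to O1 and a double bond to N9. N9 bears a methyl group of its own and has no hydrogen atom. Four atoms make up the reacting chain, joined in the sequence C3, O1, C6, N9, and the two ends of that chain, C3 and N9, share no bond in the reactant. Neither reactant nor product carries a formal charge. Two further bonds change: O1-C6 rises to a double bond, and C6-N9 drops to a single bond. The ethyl group, both methyl groups and the four ring hydrogens stay on the atoms that bear them in the reactant. In the product, the new bond C3-N9 joins the ring directly to nitrogen: N9 now bears the ring, its methyl group and C6, and C6 bears O1 as a carbonyl oxygen beside its methyl group. Both barriers count from the reactant at its lowest located minimum, at B3LYP-D3(BJ)/def2-SVP in the gas phase, with geometries and harmonic frequencies of that level; in this class one molecule passes through the saddle point. Added here is the change in zero-point energy, the energy that a molecule's vibrations keep even at absolute zero. 41.2 kcal/mol in electronic energy, 39.4 kcal/mol with zero-point energy: a correction of -1.8 kcal/mol. 127 reactions of the class are counted: their median correction is -1.7 kcal/mol, and four of five run from -1.9 kcal/mol to -1.4 kcal/mol. Among these reactions a correction of -1.7 kcal/mol brought the electronic barrier to the one with zero-point energy, within a margin of 0.3 kcal/mol, in at least four cases in five. Here: 41.2 kcal/mol less 1.7 kcal/mol leaves 39.5 kcal/mol, against 39.4 kcal/mol computed: 0.1 kcal/mol apart, inside the margin.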